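Start at the reactant end of the path, where every bond is still as drawn on the left of this scheme: `Clc1ccccc1[N+:7]([CH-:9][CH:4]=[CH2:1])=[CH2:3]>>Clc1ccccc1[N:7]1[CH:9]=[CH:4][CH2:1][CH2:3]1`. The step drawn here, read from left to right, is a 1,5-electrocyclisation of a C-vinyl azomethine ylide.

I read a scheme like this atom by atom, and I begin with the left side. The reactant, `[CH2:1]=[CH:4][CH-:9][N+:7](=[CH2:3])c1ccccc1Cl`, is neutral overall but carries two formal charges: plus on N7 and minus on C9. N7 has three neighbours: C3, joined to it by a double bond; C9, joined by a single bond; and a chlorophenyl ring, joined by a single bond. That ring bears its chlorine on the carbon right next to the one bonded to N7, and hydrogens on the remaining ring carbons. C3 is a bare methylene end, with two hydrogens and nothing else. C9 has one hydrogen and is joined to C4. C4 has one hydrogen and is double-bonded to C1, and C1 is a second methylene end. So the chain runs C3, N7, C9, C4, C1: five atoms in a row, with a methylene at each end. None of the four carbons in that chain carries a substituent. The one group other than hydrogen on these atoms is the chlorophenyl ring on N7.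

Now the right side. The product, `Clc1ccccc1[N:7]1[CH:9]=[CH:4][CH2:1][CH2:3]1`, has no formal charges. It is a five-membered ring that runs N7, C9, C4, C1, C3 and back to N7. The chlorophenyl ring stands on N7 here too, and the one double bond of the new ring lies between C9 and C4, with C9 joined directly to N7.

Next I list what has to change. One bond forms: C3-C1 is the new bond, and it joins the two methylene ends. No bond breaks as drawn. The rest is a shift of double bonds: N7-C3 drops to a single bond, C4-C1 drops to a single bond, and C9-C4 rises to a double bond. To keep track, I count hydrogens: C3 and C1 carry two each on both sides, and C9 and C4 carry one each on both sides, so no hydrogen moves. Nothing leaves and nothing comes in: this is one molecule closing on itself.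

At B3LYP-D3(BJ)/def2-SVP in the gas phase: electronic energies, counted from the minimum at the reactant end of the path; a bond's progress is the share made of its change in Wiberg bond order between the path's two ends. This step's barrier is 9.4 kcal/mol and its reaction energy -41.4 kcal/mol. At the saddle point C3-C1 measures 2.50 Å (bond order 0.43). The forming bond has come 31% of its way at the saddle point; the 95 steps of its class computed alike show a median of 31%, eight of ten between 30% and 33%: this step lies at that median. These steps split at their median reaction energy, -40.9 kcal/mol: the more downhill half has its saddle points at a median of 31%, the other half at 32%: within a point of each other: in this class the two halves do not part; this step is of the more downhill half. From class to class: of the 154 classes computed alike, the third whose median reaction energies are the most downhill (-108.0 kcal/mol to -35.0 kcal/mol) has its classes' saddle points at a median of 26%, the middle third 39%, the third at the uphill end (-10.0 kcal/mol to +38.3 kcal/mol) 51%; this step's class, at -40.9 kcal/mol, is of the first third; for related steps textbooks know this direction, the more downhill the earlier the saddle point, as the Hammond postulate. Eight of ten or more of the steps of this step's class keep within 2 points of its median; allow for as much on a next step of the class.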